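The groups on and next to the reacting atoms can be read from the reaction as drawn: `C=C/[C:5](c1c(F)c(F)c(F)c(F)c1F)=[CH:6]\[CH:2]=[CH:7]/[CH3:8]>>C=C[C@@H:5](c1c(F)c(F)c(F)c(F)c1F)/[CH:6]=[CH:2]\[CH:7]=[CH2:8]`. The step drawn here, read from left to right, is a [1,5]-sigmatropic hydrogen shift.

The reactant is an open-chain triene with one aryl substituent. C5 carries no hydrogen in the reactant: it bears a vinyl group and a pentafluorophenyl group and is doubly bonded to C6. The aryl group is a ring of six carbons, five of which bear fluorine, and the sixth is the point of attachment. C6 and C2 each bear one hydrogen and are joined by a single bond. C2 is doubly bonded to C7, which bears one hydrogen and is attached to C8. C8 is a methyl carbon at the other end of the chain, and H8 is one of its three hydrogens. Across the double bond between C5 and C6, the vinyl group stands cis to C2 and the aryl group stands trans to it. Across the double bond between C2 and C7, C6 and C8 stand cis. Beyond the chain, C6, C2, C7 and C8 carry only hydrogen.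

In this step H8-C8 breaks and H8-C5 forms. C6-C5 drops to a single bond, and C7-C2 drops to a single bond. C2-C6 rises to a double bond, and C8-C7 rises to a double bond. In the product, C5 bears the former H8, the vinyl group, the pentafluorophenyl group and C6, and it is a stereocentre with four different substituents. C8 is now a methylene end, and C5 and C7 stand cis across the new double bond between C2 and C6.

The geometries come from B3LYP-D3(BJ)/def2-SVP; the barriers, electronic energies in the gas phase, count from the reactant at its lowest located minimum. This step's barrier reads 41.5 kcal/mol at B3LYP-D3(BJ)/def2-SVP and 43.1 kcal/mol at B3LYP-D3(BJ)/def2-TZVP, a move by +1.6 kcal/mol. The class's own record, 502 steps computed alike: a median move of +1.4 kcal/mol, eight of ten from +0.7 kcal/mol to +1.9 kcal/mol: this step lies inside that span. For a next step of this class computed alike: add the class's median to the barrier at B3LYP-D3(BJ)/def2-SVP and allow for 0.7 kcal/mol: so near the sum came to the barrier at B3LYP-D3(BJ)/def2-TZVP in eight of ten or more of these steps. On this step itself 41.5 kcal/mol with the median added gives 42.9 kcal/mol, 0.2 kcal/mol from the 43.1 kcal/mol at B3LYP-D3(BJ)/def2-TZVP: within that allowance.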